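`COC(=O)[C:6]1=[CH:7][CH:5]=[CH:9]C1.C[N:3]=[CH2:4]>>COC(=O)[C@:6]12C[C@H:9]([CH:5]=[CH:7]1)[CH2:4][N:3]2C`

`CC[C:6]1=[CH:7][CH:5]=[CH:9]C1.C[N:3]=[CH2:4]>>CC[C@:6]12C[C@H:9]([CH:5]=[CH:7]1)[CH2:4][N:3]2C`

The two reactions shown share their class: either one, taken from left to right as drawn, is a hetero-Diels-Alder reaction of a diene with a heterodienophile.

One swap separates the two reactions: C6 carries a methoxycarbonyl group in the methoxycarbonyl member and an ethyl group in the ethyl member. Left-hand side, both members: two separate molecules. One is a five-membered carbon ring with double bonds at C7-C6 and C9-C5, the varied group on C6, and a ring methylene between C6 and C9. The other is an imine: N3 bears a methyl group, C4 is a methylene end, and a double bond joins the two. Right-hand side: one bicyclic molecule, with C6 and C9 as its bridgeheads. It has two bonds that the left-hand side lacks: C9-C4 forms and C6-N3 forms. C5-C7 rises to a double bond. C9-C5, C7-C6 and C4-N3 each drop to a single bond, so the three double bonds of the left-hand side are gone. No bond breaks. The varied group stands directly on C6, an atom whose bonds change: on the left C6 is a double-bonded ring carbon, on the right a bridgehead bonded to N3.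

At neither level is a structure relaxed again: reactants and products stand as optimised at B3LYP-D3(BJ)/def2-SVP; lower means more negative or less positive, and a lower member is named only where the two differ by more than 1.0 kcal/mol; one definition serves both members: right-hand side less left-hand side, taken between the separate, relaxed molecules of the two sides; what is compared throughout is the electronic reaction energy in the gas phase.

Taken at M06-2X/def2-TZVP, the reaction energy is -14.0 kcal/mol in the methoxycarbonyl member's case and -18.8 kcal/mol in the ethyl member's, so that the ethyl member lies 4.8 kcal/mol lower.

For the reaction energy at ωB97M-V/def2-TZVP the calculation returns -16.4 kcal/mol for the methoxycarbonyl member and -20.9 kcal/mol for the ethyl member; the difference comes to 4.5 kcal/mol, and the lower value belongs to the ethyl member.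

The difference, the ethyl member's reaction energy less the methoxycarbonyl member's, is what a formal exchange would cost or give: the ethyl member's reaction forwards together with the methoxycarbonyl member's backwards.

As the level changes, the methoxycarbonyl member's reaction energy shifts by -2.4 kcal/mol, the ethyl member's by -2.1 kcal/mol: the difference goes from -4.8 kcal/mol to -4.5 kcal/mol, a change of 0.3 kcal/mol.

From 530 reactions of this class 527 pairs were formed and counted: the median sizes are 0.7 kcal/mol for the shift of a reaction energy and 0.2 kcal/mol for the change of a difference; in eight pairs out of ten the change stays at 0.5 kcal/mol or less; for the 373 pairs that can be ranked at M06-2X/def2-TZVP, the ranking at ωB97M-V/def2-TZVP is the same in 354, reversed in none and too close to call in 19; this pair is part of that count.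

For a pair of the class that was not counted, no correction is applied: the difference at M06-2X/def2-TZVP is taken over at ωB97M-V/def2-TZVP, and eight times out of ten that misses by 0.5 kcal/mol or less; the lower member stays the lower in 354 of 373 pairs that can be ranked; the 0.2 kcal/mol of a difference compares with 0.7 kcal/mol for a reaction energy on its own: at least double; what is measured is the change of level, not the error of either level.

The rule, applied to this pair, misses by 0.3 kcal/mol, within the 0.5 kcal/mol allowed; the ranking is the same both times: the ethyl member lies lower at M06-2X/def2-TZVP and at ωB97M-V/def2-TZVP.

How often such an estimate holds was counted on some computed cases of the class; for further cases it may hold less often.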